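`C/[N:9]=[N+:2](\C)[N-:7]C(=O)C(F)(F)F.Br[C:8]#[CH:3]>>C[N:9]1[N:2](C)[N:7](C(=O)C(F)(F)F)[CH:3]=[C:8]1Br`

`C/[N:9]=[N+:2](\C)[N-:7]c1cccc(F)c1.Br[C:8]#[CH:3]>>C[N:9]1[N:2](C)[N:7](c2cccc(F)c2)[CH:3]=[C:8]1Br`

The two reactions shown share their class: either one, taken from left to right as drawn, is a 1,3-dipolar cycloaddition of an azimine to an alkyne.

The trifluoroacetyl member and the 3-fluorophenyl member have the same alkyne on the left-hand side, with bromine on C8 and hydrogen on C3. The other molecule on that side contains, in each case, a chain of three nitrogen atoms, N9, N2 and N7, with a methyl group on N9 and another on N2. In that chain, N9 and N2 are joined by a double bond, N2 bears a positive formal charge and N7 a negative one. The right-hand side of each reaction is one molecule, with a ring of five atoms: N9, N2, N7, C3 and C8. Two bonds form, N9-C8 and N7-C3. The N9-N2 bond drops to a single bond, and C8-C3, a triple bond on the left-hand side, drops to a double bond. No pair of atoms bonded on the left-hand side is parted on the right-hand side, and the formal charges on N2 and N7 are gone. The one group that is changed sits on N7. In the trifluoroacetyl member, N7 is bonded to a carbonyl carbon that bears a trifluoromethyl group. In the 3-fluorophenyl member, N7 is bonded to a carbon of a benzene ring, with fluorine on a ring carbon two ring bonds away from it. On both sides of each reaction the group is bonded directly to N7, an atom that gains a new bond; on the right-hand side N7 is a ring atom between N2 and C3.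

A difference of 1.0 kcal/mol or less is too close to call; above that, the lower reaction energy is the more negative or less positive one; a reaction energy is, for both members, the difference between the separate, relaxed molecules of the two sides, left-hand side subtracted from right-hand side; at neither level is a structure relaxed again: reactants and products stand as optimised at B3LYP-D3(BJ)/def2-SVP; the reaction energies compared are electronic ones, for the gas phase.

At B3LYP-D3(BJ)/def2-SVP, -69.0 kcal/mol is computed as the reaction energy of the trifluoroacetyl member, -61.0 kcal/mol as that of the 3-fluorophenyl member, so that the trifluoroacetyl member lies 8.0 kcal/mol lower.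

The trifluoroacetyl member has a reaction energy of -66.3 kcal/mol at ωB97M-V/def2-TZVP, the 3-fluorophenyl member one of -62.3 kcal/mol, so that the trifluoroacetyl member lies 4.0 kcal/mol lower.

Subtracting the trifluoroacetyl member's reaction energy from the 3-fluorophenyl member's gives the energy of a formal exchange: the 3-fluorophenyl member's reaction forwards, the trifluoroacetyl member's backwards.

Between B3LYP-D3(BJ)/def2-SVP and ωB97M-V/def2-TZVP the shifts in reaction energy are +2.7 kcal/mol for the trifluoroacetyl member, -1.3 kcal/mol for the 3-fluorophenyl member; the difference was +8.0 kcal/mol and becomes +4.0 kcal/mol: a change of 4.0 kcal/mol.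

For 570 pairs from 377 reactions of the class, 1.1 kcal/mol is the median size of a difference's change, 1.6 kcal/mol that of a reaction energy's shift; in eight pairs out of ten the change is 2.0 kcal/mol or less; 447 pairs can be ranked at B3LYP-D3(BJ)/def2-SVP, and at ωB97M-V/def2-TZVP the ranking is unchanged in 417, reversed in 1 and lost, as too close, in 29; this pair is part of that count.

For one more pair from the class, carry the difference at B3LYP-D3(BJ)/def2-SVP over unchanged; eight times out of ten the difference at ωB97M-V/def2-TZVP lies within 2.0 kcal/mol of that; of the 447 ranked pairs the ranking survives in 417; for a single reaction energy the median shift is 1.6 kcal/mol, above the difference's 1.1 kcal/mol yet under two times that; what is measured is the change of level, not the error of either level.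

In this pair the difference changes by 4.0 kcal/mol, outside the rule's 2.0 kcal/mol; at B3LYP-D3(BJ)/def2-SVP as at ωB97M-V/def2-TZVP, the lower reaction energy belongs to the trifluoroacetyl member.

How often such an estimate holds was counted on some computed cases of the class; for further cases it may hold less often.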